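On the left of `C[CH:5](C)[CH2:8][S@:2](C)=[O:3]>>C[C:5](C)=[CH2:8].C[S:2][OH:3]`, C5 carries two methyl groups, the hydrogen H5 and the methylene carbon C8, and C8 links C5 to the sulfur S2. As drawn, from left to right, this step is a sulfoxide syn elimination. S2 bears a methyl group, the oxygen O3 and C8, and the drawing gives S2 a defined configuration. The reactant `C[CH:5](C)[CH2:8][S@:2](C)=[O:3]` is isobutyl methyl sulfoxide; the products are isobutene, `[CH2:8]=[C:5](C)C`, and methanesulfenic acid, `C[S:2][OH:3]`. H5 passes from C5 to O3: H5-C5 breaks and the new bond H5-O3 forms. C8-S2 breaks as well. C5-C8 rises to a double bond, with C8 as its methylene end and C5 as its end with two methyl groups. The sulfur-oxygen link, drawn double in the reactant, is drawn single in the acid, where O3 carries the former H5 and S2 has two neighbours.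

Each reaction energy is taken between the separate, relaxed molecules of the two sides; one set of geometries, optimised at B3LYP-D3(BJ)/def2-SVP, serves both levels; the energies are electronic, in the gas phase. From B3LYP-D3(BJ)/def2-SVP to B3LYP-D3(BJ)/def2-TZVP this step's reaction energy goes from 8.8 kcal/mol to 15.7 kcal/mol: a shift of +6.9 kcal/mol. Within the class, over 87 counted steps, the median shift is +5.3 kcal/mol, with eight of ten between +2.9 kcal/mol and +6.2 kcal/mol; this step is not among those counted; it lies over that span. With a further step of this class in hand, add 5.3 kcal/mol to the value at B3LYP-D3(BJ)/def2-SVP, and the result estimates its reaction energy at B3LYP-D3(BJ)/def2-TZVP, usually to within 2.4 kcal/mol, that span's farthest reach from its median; that margin is on the change of level alone. On this step: 8.8 kcal/mol plus 5.3 kcal/mol gives 14.1 kcal/mol; the value computed at B3LYP-D3(BJ)/def2-TZVP is 15.7 kcal/mol, a gap of 1.6 kcal/mol, inside the margin; since the margin is the span's longer side, a step beyond the end nearer the median can still lie inside it.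

How often such an estimate holds was counted on some computed cases of the class; for further cases it may hold less often.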